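Let us read the board, `COc1ccccc1[S@:6](=O)[O:7][CH2:9][C:1]#[C:5]C>>COc1ccccc1[S:6](=O)([C:5](C)=[C:1]=[CH2:9])=[O:7]`, starting at the reacting atoms. S6 carries a methoxyphenyl ring and a doubly bonded oxygen besides O7. O7 is bonded to the methylene carbon C9, C9 sits on the alkyne carbon C1, and the other alkyne carbon, C5, bears a methyl group.

The step drawn here, read from left to right, is a [2,3] rearrangement of a propargyl sulfinate to an allenyl sulfone.

Reading across the arrow, C5-S6 forms and C9-O7 breaks. C1-C9 gains double-bond character, O7-S6 rises to a double bond, and the C5-C1 triple bond is drawn double in the product.

That leaves us several open questions. Does the path stop at an intermediate on the way? What do the two bonds look like at the saddle point, and which of them moves first? What happens to the charge at the two ends of the new bond? How high is the climb, and where does the step end?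

Take the path as a whole: the path runs in one stage, and the calculation locates a saddle point with a single imaginary frequency of 221i cm-1. There the reacting atoms form a ring of five atoms, S6, O7, C9, C1 and C5. The optimised structure has 1.93 Å for C5-S6 and 1.64 Å for C9-O7 at the transition state. For reference, the two ends of the path carry C5-S6 at 1.81 Å at the product end of the path and C9-O7 at 1.43 Å at the reactant end of the path.

Now a word on our terms: by bond order is meant the Wiberg bond order in the IAO basis, by charge the IAO charge, at B3LYP-D3(BJ)/def2-SVP. How far has each bond come? C5-S6 has covered 85% of the way to its product bond order at the transition state, and C9-O7 has covered 30% of the way to its product bond order. Which one moves first? Along the path C5-S6 changes before C9-O7. And where does the saddle point lie between the two ends? The transition state is central, and the two forming and breaking bonds have made 57% of their change in bond order on average at the transition state.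

Next, the charges. The sulfur end of the new bond has 1.24 e on S6 at the reactant end of the path and 1.69 e on S6 at the transition state. The carbon end has -0.04 e on C5 at the reactant end of the path and -0.18 e on C5 at the transition state.

That brings us to the energies. Unless the sentence names something else, read every energy as electronic energy with zero-point energy at ωB97M-V/def2-TZVP on geometries from B3LYP-D3(BJ)/def2-SVP in the gas phase and every barrier as measured from the reactant at its lowest located minimum. The calculation gives a barrier of 26.8 kcal/mol above the reactant at its lowest located minimum, in electronic energy with zero-point energy at ωB97M-V/def2-TZVP//B3LYP-D3(BJ)/def2-SVP in the gas phase. The computed profile closes with a reaction energy of -11.2 kcal/mol between the reactant and the product, each at its lowest located minimum, in electronic energy with zero-point energy at ωB97M-V/def2-TZVP//B3LYP-D3(BJ)/def2-SVP in the gas phase.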